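Which groups sit at the reacting atoms? The drawing of the step holds them: `C=[C:3]=[C:7](O)[NH:1][CH2:5][CH2:4]C>>C=[C:3](/[C:7](O)=[NH+:1]\[CH2-:5])[CH2:4]C`. A carbon-carbon bond forms, a carbon-carbon bond breaks, a carbon-nitrogen single bond becomes a double bond and a carbon-carbon double bond becomes a single bond: this step and the other members of its class, steps that start from one molecule, taken from a public data set and computed anew, share this pattern of bonds. Membership goes by the changing bonds and by which of them share an atom, not by what else the molecule bears; the largest member has 9 non-hydrogen atoms.

What is the reactant? It is an open chain, uncharged as drawn. C3 is the middle carbon of two cumulated double bonds, with a terminal methylene on one side and C7 on the other. C7 bears a hydroxyl group and N1. N1 bears one hydrogen and a propyl chain, attached through C5. C5 is a methylene, C4 is the methylene beside it, and C4 carries the terminal methyl group.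

Which bonds change between these atoms? C5-C4 breaks and C4-C3 forms, and the methyl group stays on C4 as it passes to its new partner. C7-C3 drops to a single bond.

What is new in the product? C3 now bears an ethyl group through C4, beside its terminal methylene and C7. C7 has a double bond to N1, and N1 carries a positive formal charge. C5, now bonded to N1 alone, is a methylene end with a negative formal charge.

Barriers from the minimum at the reactant end of the path, in electronic energy, in the gas phase, on geometries optimised at B3LYP-D3(BJ)/def2-SVP. At M06-2X/def2-TZVP this step's barrier is 72.3 kcal/mol, at ωB97M-V/def2-TZVP 72.7 kcal/mol: a move by +0.4 kcal/mol. In its class, 38 steps computed alike, the same change comes to +0.4 kcal/mol in the median and to between -1.2 kcal/mol and +1.5 kcal/mol in eight of ten: this step lies inside that span. In the median the class hardly moves, by +0.4 kcal/mol: what matters is the allowance; for a next step computed alike expect the barrier at ωB97M-V/def2-TZVP within 1.6 kcal/mol of its barrier at M06-2X/def2-TZVP plus the class's median: of the steps counted, eight of ten or more bear that out. Left as it stands, this step's 72.3 kcal/mol at M06-2X/def2-TZVP lies 0.4 kcal/mol from its barrier at ωB97M-V/def2-TZVP; adding the median gives 72.7 kcal/mol and leaves 0.0 kcal/mol: within the allowance. This step is one of the 38 steps counted.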